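Bonds to make in `CO[C:3]([CH:9]=[CH2:6])=[CH2:2].COC(=O)[C:4]#[C:5]C(F)(F)F>>COC(=O)[C:4]1=[C:5](C(F)(F)F)[CH2:2][C:3](OC)=[CH:9][CH2:6]1`: C6-C4 and C2-C5 form, and no bond breaks outright. Reading the left side: C3 carries the methoxy group and is bonded to the methylene end C2 and to C9, and C9 is bonded to the other methylene end, C6. On the alkyne, C4 carries the ester group and C5 carries the trifluoromethyl group. In the product, C2, C3, C9, C6, C4 and C5 make up a six-membered ring. C9-C3 rises to a double bond, C6-C9 drops to a single bond and C3-C2 drops to a single bond. C4-C5 is drawn triple on the left side and double on the right.

As drawn, from left to right, this step is a Diels-Alder reaction with an alkyne as the dienophile. Turning an acyl group about its bond to the alkyne carbon can give more than one saddle point, and only one of them is given here, so its barrier is not shown to be the lowest; in a check of twelve reactions of ester and ketone alkynes (b3lyp-d3bj with def2-svp, three starts each, one group turned) two or three were found, the next about as high as the lowest on ten.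

Now the question of levels. The saddle point and the minima on both sides were optimised at B3LYP-D3(BJ)/def2-SVP in gas phase. At the saddle point the reacting atoms form a ring of six atoms. Three other levels come in as single points on those geometries: PBE0-D3(BJ)/def2-TZVP, ωB97M-V/def2-TZVP and ωB97X-D/def2-TZVP. Open points for later me: how high is the barrier at the geometry's own level? How far does the number shift at each single-point level, and in which direction? Does the reaction energy shift from level to level as well?

Bookkeeping for everything that comes next: here the level is B3LYP-D3(BJ)/def2-SVP in the gas phase, energies are told in electronic energy and a barrier is measured from the separated molecules, save where something else is named.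

Shifts go ahead of the barriers in these notes, with the three levels in the order just named. Taking the opening one, in electronic energy in the gas phase, the change from B3LYP-D3(BJ)/def2-SVP to PBE0-D3(BJ)/def2-TZVP//B3LYP-D3(BJ)/def2-SVP raises the barrier, counted from the separated molecules, by 1.9 kcal/mol. Next in that order, in electronic energy in the gas phase, the change from B3LYP-D3(BJ)/def2-SVP to ωB97M-V/def2-TZVP//B3LYP-D3(BJ)/def2-SVP raises the barrier, counted from the separated molecules, by 7.9 kcal/mol. And for the remaining one, in electronic energy in the gas phase, the change from B3LYP-D3(BJ)/def2-SVP to ωB97X-D/def2-TZVP//B3LYP-D3(BJ)/def2-SVP raises the barrier, counted from the separated molecules, by 8.5 kcal/mol.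

Now the heights themselves: with the saddle point and the minima on both sides kept as optimised at B3LYP-D3(BJ)/def2-SVP, the barrier in electronic energy above the separated molecules in the gas phase comes to 5.4 kcal/mol at B3LYP-D3(BJ)/def2-SVP, 7.3 kcal/mol at PBE0-D3(BJ)/def2-TZVP, 13.3 kcal/mol at ωB97M-V/def2-TZVP and 13.9 kcal/mol at ωB97X-D/def2-TZVP.

The far end of the path gets the same treatment, level by level, opening with the level of the geometries. The step comes with a reaction energy of -74.8 kcal/mol between the separate, relaxed molecules of the two sides, in electronic energy at B3LYP-D3(BJ)/def2-SVP in the gas phase. The opening single point gives a reaction energy of -76.9 kcal/mol between the separate, relaxed molecules of the two sides, in electronic energy at PBE0-D3(BJ)/def2-TZVP//B3LYP-D3(BJ)/def2-SVP in the gas phase. The next one gives a reaction energy of -73.0 kcal/mol between the separate, relaxed molecules of the two sides, in electronic energy at ωB97M-V/def2-TZVP//B3LYP-D3(BJ)/def2-SVP in the gas phase. The remaining one gives a reaction energy of -71.8 kcal/mol between the separate, relaxed molecules of the two sides, in electronic energy at ωB97X-D/def2-TZVP//B3LYP-D3(BJ)/def2-SVP in the gas phase.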